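Question: for the fragmentation `CN[O:3][CH2:5][CH:6](C)[C:4](=O)O>>C[CH:6]=[CH2:5].CN[O:3][C:4](=O)O`, what would one forecast from the structures alone for the barrier, for the lengths of the two bonds at O3 and for the position of the transition state, and what does the calculation give on each point?

The forecaster's first thought was that the step should be a four-centre transfer. In the drawn reactant `CN[O:3][CH2:5][CH:6](C)[C:4](=O)O` the oxygen O3 is bonded to the methylene carbon C5. C5 is bonded to C6, and C6 carries a methyl group and the carboxyl carbon C4. In the products, O3 sits on C4 in `CN[O:3][C:4](=O)O`, and C5 and C6 are the two alkene carbons of `C[CH:6]=[CH2:5]`. Read off the structures, C4-O3 forms, C6-C4 breaks, C5-O3 breaks, and C6-C5 rises to a double bond. The four reacting atoms O3, C5, C6 and C4 close a ring of four atoms at the transition state.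

The forecaster reasoned that a ring of this size, with no hydrogen taking part, should be electronically disfavoured. It reasoned that the carboxyl carbon would be open to attack by the oxygen, and that the nitrogen next to the oxygen would help this attack. It thought that closing the small ring should nevertheless cost energy. The departing alkene was expected to offer no special stabilisation. The forecaster concluded that the climb would be a high one.

On geometry, the forecaster pictured the oxygen roughly midway between its old and its new carbon partner. It argued that breaking and making should be coupled in one motion, so the two distances to the oxygen were expected to be alike. Both were expected to be stretched beyond a normal single bond. The forecaster inferred that a transition state with such balanced distances should lie in the middle of the path.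

Now the calculation, beginning with the geometry of the ring. The new bond to the carboxyl carbon appears in the optimised saddle point as C4-O3 measuring 1.70 Å at the transition state, and it ends as C4-O3 measuring 1.37 Å at the product end of the path. On this distance, the blind forecast of 1.95 Å for C4-O3 at the transition state came out 0.25 Å too long. The bond that the oxygen gives up starts as C5-O3 measuring 1.43 Å at the reactant end of the path and is found as C5-O3 measuring 1.94 Å at the transition state. The forecast of 1.98 Å for C5-O3 came out 0.04 Å too long, which counts as a hit. The remaining breaking bond of the ring goes from C6-C4 measuring 1.54 Å at the reactant end of the path to C6-C4 measuring 1.98 Å at the transition state.

How high is the saddle point? A word on conventions is needed here: unless something else is named, an energy here is an electronic energy at ωB97M-V/def2-TZVP on geometries from B3LYP-D3(BJ)/def2-SVP in the gas phase, and a barrier is counted from the minimum at the reactant end of the path. The computed path has a barrier in electronic energy above the minimum at the reactant end of the path at ωB97M-V/def2-TZVP//B3LYP-D3(BJ)/def2-SVP in the gas phase that comes to 76.0 kcal/mol. As to the height, the blind forecast of 54.0 kcal/mol for the barrier in electronic energy above the minimum at the reactant end of the path at ωB97M-V/def2-TZVP//B3LYP-D3(BJ)/def2-SVP in the gas phase came out 22.0 kcal/mol too low. The two ends of the path are separated by a reaction energy of 8.5 kcal/mol in electronic energy between the minima at the two ends of the path at ωB97M-V/def2-TZVP//B3LYP-D3(BJ)/def2-SVP in the gas phase.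

How far have the bonds come when the top is reached? For this question, by bond order is meant the Wiberg bond order in the IAO basis, by charge the IAO charge, at B3LYP-D3(BJ)/def2-SVP. At the saddle point the ring shows a bond order of 0.54 for C4-O3 at the transition state, a bond order of 0.45 for C6-C4 and a bond order of 0.38 for C5-O3. The alkene bond in the making has a bond order of 1.36 for C6-C5. Expressed as progress, C4-O3 has covered 52% of the way to its product bond order, and C6-C4 has covered 52% of the way to its product bond order. For the bond to the methylene carbon, C5-O3 has covered 59% of the way to its product bond order. Over the ring, the three forming and breaking bonds have made 55% of their change in bond order on average, and the analysis yields a synchronicity of 0.96 at the transition state. Regarding the course of the path, the path runs in one stage, and along the path C4-O3 and C6-C4 change together. Where the transition state lies is the remaining point: the blind forecast that the transition state would be central holds: the saddle point is central.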